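In `C[C:4]1=[C:1](c2c(F)c(F)c(F)c(F)c2F)[CH2:3][O:6][S@:5](=O)[CH2:7]1>>C[C:4]([C:1](c1c(F)c(F)c(F)c(F)c1F)=[CH2:3])=[CH2:7].O=[S:5]=[O:6]`, a methyl group sits on C4 and a pentafluorophenyl group on C1, the two ends of the double bond of the six-membered ring. C3 is a methylene end bound to O6. C7 is a methylene end bound to S5, and S5 also bears a further oxygen.

The step drawn here, read from left to right, is a retro-hetero-Diels-Alder loss of sulfur dioxide from a sultine to a diene.

What changes between the two sides? Two bonds break, C7-S5 and C3-O6. C4-C1 drops to a single bond. C7-C4 rises to a double bond, C1-C3 rises to a double bond, and O6-S5 rises to a double bond.

How high should the climb be? The forecaster reasoned that the ring held a rather weak carbon-sulfur bond and a moderately weak carbon-oxygen bond. The product side would gain a conjugated diene and a very stable small molecule. The methyl group and the aryl group should both ease the radical-like character developing at C4 and C1. The forecaster thought the aryl group's help would be limited because it was electron-poor and twisted.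

And where should the step end? The forecaster reasoned that new pi bonds and the strong sulfur-oxygen double bond would replace the two broken sigma bonds. The diene should also be forced out of planarity by its substitution, at some cost in conjugation. The forecaster expected the step to end uphill in electronic energy.

For the energies, the level is ωB97M-V/def2-TZVP//B3LYP-D3(BJ)/def2-SVP in the gas phase and the energies are given in electronic energy, unless something else is named; a barrier is counted from the reactant at its lowest located minimum. The calculation gives a barrier in electronic energy above the reactant at its lowest located minimum at ωB97M-V/def2-TZVP//B3LYP-D3(BJ)/def2-SVP in the gas phase that comes to 24.9 kcal/mol. The blind forecast of 24.0 kcal/mol for the barrier in electronic energy above the reactant at its lowest located minimum at ωB97M-V/def2-TZVP//B3LYP-D3(BJ)/def2-SVP in the gas phase came out 0.9 kcal/mol too low, which counts as a hit.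

Does every count begin at the same place? Counted along the path itself, the step shows a barrier in electronic energy above the minimum at the reactant end of the path at ωB97M-V/def2-TZVP//B3LYP-D3(BJ)/def2-SVP in the gas phase that comes to 22.3 kcal/mol.

What do other levels make of the same structures? Keeping the structures of the saddle point and of the minima on both sides as B3LYP-D3(BJ)/def2-SVP gave them, the barrier in electronic energy above the reactant at its lowest located minimum in the gas phase is 20.5 kcal/mol at B3LYP-D3(BJ)/def2-SVP, 27.4 kcal/mol at M06-2X/6-311+G(d,p), 26.7 kcal/mol at ωB97X-D/6-311+G(d,p) and 24.9 kcal/mol at ωB97M-V/def2-TZVP. Against the level of the geometry, going from B3LYP-D3(BJ)/def2-SVP to M06-2X/6-311+G(d,p)//B3LYP-D3(BJ)/def2-SVP, in electronic energy in the gas phase, raises the barrier, counted from the reactant at its lowest located minimum, by 6.9 kcal/mol. Going from B3LYP-D3(BJ)/def2-SVP to ωB97X-D/6-311+G(d,p)//B3LYP-D3(BJ)/def2-SVP, in electronic energy in the gas phase, raises the barrier, counted from the reactant at its lowest located minimum, by 6.2 kcal/mol.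

How far does a surrounding continuum move the count? Going from the gas phase to a conductor-like polarizable continuum model of acetonitrile at B3LYP-D3(BJ)/def2-SVP, in electronic energy, moves the barrier, counted from the reactant at its lowest located minimum, by 0.1 kcal/mol, which counts as about the same. The second model of acetonitrile comes next: going from the gas phase to the SMD (solvation model based on density) continuum model of acetonitrile at B3LYP-D3(BJ)/def2-SVP, in electronic energy, moves the barrier, counted from the reactant at its lowest located minimum, by 0.5 kcal/mol, which counts as about the same. Toluene takes its turn with its first model: going from the gas phase to a conductor-like polarizable continuum model of toluene at B3LYP-D3(BJ)/def2-SVP, in electronic energy, moves the barrier, counted from the reactant at its lowest located minimum, by 0.1 kcal/mol, which counts as about the same. Its second model closes the series: going from the gas phase to the SMD (solvation model based on density) continuum model of toluene at B3LYP-D3(BJ)/def2-SVP, in electronic energy, moves the barrier, counted from the reactant at its lowest located minimum, by 0.6 kcal/mol, which counts as about the same.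

Where does the step lead? The step ends with a reaction energy of 5.7 kcal/mol in electronic energy between the minima at the two ends of the path at ωB97M-V/def2-TZVP//B3LYP-D3(BJ)/def2-SVP in the gas phase. The calculation also has a reaction energy of 8.0 kcal/mol in electronic energy between the minima at the two ends of the path at B3LYP-D3(BJ)/def2-SVP in the gas phase. It adds a reaction energy of 10.6 kcal/mol in electronic energy between the separate, relaxed molecules of the two sides at ωB97M-V/def2-TZVP//B3LYP-D3(BJ)/def2-SVP in the gas phase. The blind forecast of 4.0 kcal/mol for the reaction energy in electronic energy between the separate, relaxed molecules of the two sides at ωB97M-V/def2-TZVP//B3LYP-D3(BJ)/def2-SVP in the gas phase came out 6.6 kcal/mol too low.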